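`C=C[N:4]=[N+:5]=[N-:6].COC[CH:2]=[CH2:7]`

Two bonds have to be made here: N4-C2 forms and N6-C7 forms. No bond of the drawing is broken outright. I start from `C=C[N:4]=[N+:5]=[N-:6]` and `COC[CH:2]=[CH2:7]`, and I want `C=C[N:4]1[N:5]=[N:6][CH2:7][C@@H:2]1COC`.

Let me place the atoms. N4 is the azide nitrogen that carries the vinyl group. N5 is the middle nitrogen, drawn with the positive charge. N6 is the terminal nitrogen, drawn with the negative charge. In the other molecule, C2 is the alkene carbon that bears the methoxymethyl group. C7 is the methylene end.

Now I close the ring. N4 takes the substituted carbon, N6 takes the methylene end. C2-C7 drops to a single bond, and so does N4-N5. The formal charges on N5 and N6 are gone in the product, and C2 is now a stereocentre. At the saddle point the reacting atoms N4, N5, N6, C7 and C2 form a ring of five atoms.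

How high is the climb to that saddle point? And how does the number move when the level changes? I need a convention for the energies: energies are given in electronic energy at B3LYP-D3(BJ)/def2-SVP in the gas phase, unless something else is named, and a barrier is counted from the separated molecules. The saddle point and the minima on both sides were optimised at that level, and every other level is a single point on those geometries.

At the geometry's own level the calculation gives a barrier of 14.3 kcal/mol in electronic energy above the separated molecules at B3LYP-D3(BJ)/def2-SVP in the gas phase. Across the step it gives a reaction energy of -31.9 kcal/mol in electronic energy between the separate, relaxed molecules of the two sides at B3LYP-D3(BJ)/def2-SVP in the gas phase.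

I keep the functional and the basis set and ask about the variant with the plain name. The calculation gives a barrier of 20.5 kcal/mol in electronic energy above the separated molecules at B3LYP/def2-SVP//B3LYP-D3(BJ)/def2-SVP in the gas phase. Set against the starting value, going from B3LYP-D3(BJ)/def2-SVP to B3LYP/def2-SVP//B3LYP-D3(BJ)/def2-SVP, in electronic energy in the gas phase, raises the barrier, counted from the separated molecules, by 6.2 kcal/mol.

Next I keep the starting functional and change the basis set. The calculation gives a barrier of 17.6 kcal/mol in electronic energy above the separated molecules at B3LYP-D3(BJ)/def2-TZVP//B3LYP-D3(BJ)/def2-SVP in the gas phase. Here going from B3LYP-D3(BJ)/def2-SVP to B3LYP-D3(BJ)/def2-TZVP//B3LYP-D3(BJ)/def2-SVP, in electronic energy in the gas phase, raises the barrier, counted from the separated molecules, by 3.3 kcal/mol.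

Now I hold that basis set and change the functional. The calculation gives a barrier of 17.1 kcal/mol in electronic energy above the separated molecules at PBE0-D3(BJ)/def2-TZVP//B3LYP-D3(BJ)/def2-SVP in the gas phase. For this one, going from B3LYP-D3(BJ)/def2-SVP to PBE0-D3(BJ)/def2-TZVP//B3LYP-D3(BJ)/def2-SVP, in electronic energy in the gas phase, raises the barrier, counted from the separated molecules, by 2.8 kcal/mol.

Two functionals remain. What do they do to the barrier? For one of them, going from B3LYP-D3(BJ)/def2-SVP to ωB97M-V/def2-TZVP//B3LYP-D3(BJ)/def2-SVP, in electronic energy in the gas phase, raises the barrier, counted from the separated molecules, by 6.3 kcal/mol. For the other, going from B3LYP-D3(BJ)/def2-SVP to ωB97X-D/def2-TZVP//B3LYP-D3(BJ)/def2-SVP, in electronic energy in the gas phase, raises the barrier, counted from the separated molecules, by 7.8 kcal/mol.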